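Which bonds have to be made and broken in `C[BH-:6](C)[O+:9]=[CH:8]Cc1ccc(C(F)(F)F)cc1>>C[B:6](C)[O:9][CH2:8]Cc1ccc(C(F)(F)F)cc1`, and how high is the barrier of the step? H6-C8 has to be made and B6-H6 has to be broken. The step drawn here, read from left to right, is a hydride shift from boron to carbon in the Lewis adduct of a borane and a carbonyl compound.

The reactant is a single molecule: dimethylborane bound through B6 to O9, the carbonyl oxygen of an arylacetaldehyde. B6 has four neighbours, namely two methyl carbons, H6 and O9, and it bears the formal negative charge. O9 bears the formal positive charge and is joined to C8 by a double bond. C8 has three neighbours: O9, one hydrogen and a methylene carbon. That methylene group links C8 to a benzene ring of six carbons, and a trifluoromethyl group stands on the ring carbon para to the methylene.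

H6 passes from B6 to C8, two atoms that share the neighbour O9. C8-O9 drops to a single bond. In the product, C8 has four neighbours: O9, the former H6, its original hydrogen and the methylene carbon. B6 has three neighbours, the two methyl carbons and O9, and it bears no formal charge. O9 is bonded to B6 and C8 and bears no formal charge either, which leaves the product a neutral molecule.

Every barrier is taken from the reactant at its lowest located minimum; nothing was optimised in a solvent model: the gas-phase geometries are kept, and the energy in such a model is computed on them as they are; barriers are told in electronic energy, at B3LYP-D3(BJ)/def2-SVP. The barrier of this step is 10.7 kcal/mol in the gas phase, 13.5 kcal/mol in a conductor-like polarizable continuum model of acetonitrile, a shift of +2.8 kcal/mol with the change of medium. Across the 257 steps counted in this class, the shifts centre on a median of +2.8 kcal/mol, with eight of ten inside +2.0 kcal/mol to +3.4 kcal/mol; this step belongs to those counted and lies within that span. Where a further step of this class comes in, add 2.8 kcal/mol to the value in the gas phase, and the result estimates that step's barrier in the conductor-like model of acetonitrile; the margin on that is 0.8 kcal/mol, the span's greatest distance from the median; the margin takes up the spread of the shift: how near a continuum model comes to a real solvent is another matter. For the step at hand, 10.7 kcal/mol plus 2.8 kcal/mol gives 13.5 kcal/mol, the very value computed in the conductor-like model of acetonitrile, to the tenth; the barrier in the gas phase, left as it is, lies 2.8 kcal/mol from the value computed in the conductor-like model of acetonitrile.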